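`COC[S@@:8](=O)[O:6][C:1](C)(C)[C:4]#[CH:5]`

C5-S8 has to be made and C1-O6 has to be broken in `COC[S@@:8](=O)[O:6][C:1](C)(C)[C:4]#[CH:5]>>COC[S@:8](=O)([CH:5]=[C:4]=[C:1](C)C)=[O:6]`.

The step drawn here, read from left to right, is a [2,3] rearrangement of a propargyl sulfinate to an allenyl sulfone.

What is the molecule on the left? S8 is a sulfur carrying a methoxymethyl group, one doubly bonded oxygen without a label, and O6 by a single bond. O6 links S8 to C1. C1 carries two methyl groups and C4, and C4 is joined by a triple bond to C5, the alkyne end, which carries one hydrogen.

What is the molecule on the right? Its S8 carries the methoxymethyl group, two doubly bonded oxygens, one of them O6, and C5 by the new bond. C5 carries one hydrogen and is doubly bonded to C4, and C4 is doubly bonded to C1, the allene end with the two methyl groups.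

Which other bonds change as drawn? O6-S8 rises to a double bond. C4-C1 rises to a double bond. C5-C4, a triple bond on the left, is a double bond on the right.

Which atoms make up the ring of the transition state? C1, O6, S8, C5 and C4 form a ring of five atoms.

The energies are electronic, in the gas phase; by reaction energy is meant the difference between the reactant and the product, each at its lowest located minimum; the geometries come from B3LYP-D3(BJ)/def2-SVP and stay the same at both levels.

This step's reaction energy reads -3.4 kcal/mol at B3LYP-D3(BJ)/def2-SVP and -18.0 kcal/mol at B3LYP-D3(BJ)/def2-TZVP: the reaction energy shifts by -14.6 kcal/mol.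

Over 78 counted steps of this class, the median shift is -14.3 kcal/mol, with eight of ten between -15.3 kcal/mol and -13.1 kcal/mol; this step, one of those counted, lies inside that span.

For a further step of this class, take 14.3 kcal/mol off the value at B3LYP-D3(BJ)/def2-SVP, and the result estimates its reaction energy at B3LYP-D3(BJ)/def2-TZVP; the margin is 1.2 kcal/mol, that span's farthest reach from its median; the margin tells how well the one level can stand in for the other in this class, not how accurate either is.

Applied to this step, the rule turns -3.4 kcal/mol into -17.7 kcal/mol (less 14.3 kcal/mol), where B3LYP-D3(BJ)/def2-TZVP gives -18.0 kcal/mol; 0.3 kcal/mol apart, inside the margin.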